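How high is the barrier in this step, and what does its saddle point look like?

Let us begin with what the forecaster could see, and what not. The forecaster saw the structures, the bonds that change, the level and the medium. No number of the calculation reached it. Here is the step: `COC/[C:7](=[N:9]\C)[C:6](C)=[N+:5]=[N-:4]>>COC[c:7]1[n:9](C)[n:4][n:5][c:6]1C`. The step drawn here, read from left to right, is a ring closure of an alpha-diazoimine to a 1,2,3-triazole.

Read the left side along the chain. N9 carries a methyl group and is double-bonded to C7. C7 carries the methoxymethyl group and is joined to C6. C6 carries a methyl group and the diazo unit, in which N5 is bonded to the terminal N4. On the right, C7, N9, N4, N5 and C6 stand in one ring. The triazole drawn there has a five-membered ring. Only one bond forms as drawn, N9-N4, and it closes that ring.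

The forecaster reasoned that N9 would attack N4 in one concerted closure. It thought the lone pair on N9 would be well placed for this attack. The forecaster judged N9 a good nucleophile and N4 moderately electrophilic. It assumed that the methoxymethyl group and the methyl on C6 would act as spectators. A rotation about C7-C6 should bring N4 near N9 at small cost. The forecaster reasoned that a high-energy diazo compound turning into a heterocycle should make the closure strongly exothermic. It expected a well-aligned closure of that kind to have an accessible barrier. It also expected an early saddle point with the new bond still long. Figures for the barrier and for N9-N4 at the saddle point would complete the forecast.

Now the calculation. The level is ωB97M-V/def2-TZVP//B3LYP-D3(BJ)/def2-SVP in the gas phase and the energies are given in electronic energy, unless something else is named; a barrier is counted from the reactant at its lowest located minimum. The path has a single stage. The step overall comes out with a reaction energy in electronic energy between the separate, relaxed molecules of the two sides at ωB97M-V/def2-TZVP//B3LYP-D3(BJ)/def2-SVP in the gas phase that comes to -33.1 kcal/mol.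

The surroundings are worth a look before the height of the climb. Going from the gas phase to the SMD (solvation model based on density) continuum model of acetonitrile at B3LYP-D3(BJ)/def2-SVP, in electronic energy, moves the barrier, counted from the reactant at its lowest located minimum, by 0.1 kcal/mol, which counts as about the same. Going from the gas phase to the SMD (solvation model based on density) continuum model of toluene at B3LYP-D3(BJ)/def2-SVP, in electronic energy, moves the barrier, counted from the reactant at its lowest located minimum, by 0.1 kcal/mol, which counts as about the same.

Now the height of the climb itself, across the methods. With the saddle point and the minima on both sides kept as optimised at B3LYP-D3(BJ)/def2-SVP, the barrier in electronic energy above the reactant at its lowest located minimum in the gas phase comes to 7.2 kcal/mol at B3LYP-D3(BJ)/def2-SVP, 10.5 kcal/mol at M06-2X/6-311+G(d,p), 10.0 kcal/mol at M06-2X/6-31G(d), 8.1 kcal/mol at ωB97X-D/6-311+G(d,p) and 8.4 kcal/mol at ωB97M-V/def2-TZVP. The blind forecast of 13.0 kcal/mol for the barrier in electronic energy above the reactant at its lowest located minimum at ωB97M-V/def2-TZVP//B3LYP-D3(BJ)/def2-SVP in the gas phase was 4.6 kcal/mol too high.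

Next come the bonds. The charges are IAO charges and the bond orders are of Wiberg's kind, in the IAO basis, at B3LYP-D3(BJ)/def2-SVP. Take the new bond: the computed path comes to an N9-N4 distance of 1.34 Å at the product end of the path. The other figure for this bond is an N9-N4 distance of 2.34 Å at the transition state. The forecast of 2.10 Å for N9-N4 was 0.24 Å too short.

How far have the bond orders come at that point? The ring-closing contact shows an N9-N4 bond order of 0.27, set beside an N5-N4 bond order of 2.21. The remaining two bonds show a C7-C6 bond order of 1.13 and an N9-C7 bond order of 1.71. N9-N4 has covered 17% of the way to its product bond order. The blind forecast that the transition state would be early holds: the saddle point is early.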